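Note to self on the ring that loses carbon monoxide. The forecaster had the structures, the bonds that change, the level and the medium, and it had none of the calculation's numbers. Here is what anyone can read off the drawing. The reactant `CC(=O)O[C:10]1=[C:7](C)[N:4](C)[C:3](=[O:2])[C:6]1=[O:1]` holds a five-membered ring. C10 carries the acetoxy group, C7 and N4 each carry a methyl group, and C3 and C6 are carbonyl carbons, with O2 on C3 and O1 on C6. C3 is bonded to N4 and to C6. Both N4-C3 and C3-C6 break. C3 leaves with O2 as carbon monoxide, `[C-]#[O+]`. The remaining atoms open into the chain `C/[N:4]=[C:7](\C)[C:10](=[C:6]=[O:1])OC(C)=O`, with a ketene unit at C6 and an imine unit at C7. In that chain N4-C7 rises to a double bond, C6-C10 rises to a double bond and C10-C7 drops to a single bond, while in the carbon monoxide C3-O2 rises to a triple bond.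

The forecaster reasoned that C3-C6 joined two carbonyl carbons and would be long and weak already in the reactant. It expected this bond to be far stretched at the transition state. It reasoned that N4-C3 was an amide-like bond and that donation from the nitrogen lone pair gave it partial double bond character. It expected this bond to be stretched only modestly at the transition state. It reasoned that such ring diones should give up carbon monoxide only with difficulty, and that the amide bond should resist. It inferred its value for the barrier from those two points. The forecaster reasoned that considerable bond loss would come before the ketene and the imine were complete. It judged the transition state to be central.

Now the calculation. What follows is electronic energy at ωB97M-V/def2-TZVP on geometries from B3LYP-D3(BJ)/def2-SVP in the gas phase wherever nothing else is named, with each barrier counted from the minimum at the reactant end of the path. The path has a single stage. Across the whole step there is a reaction energy of 36.9 kcal/mol in electronic energy between the minima at the two ends of the path at ωB97M-V/def2-TZVP//B3LYP-D3(BJ)/def2-SVP in the gas phase. For the climb itself the calculation has a barrier in electronic energy above the minimum at the reactant end of the path at ωB97M-V/def2-TZVP//B3LYP-D3(BJ)/def2-SVP in the gas phase that comes to 48.4 kcal/mol. The blind forecast of 33.0 kcal/mol for the barrier in electronic energy above the minimum at the reactant end of the path at ωB97M-V/def2-TZVP//B3LYP-D3(BJ)/def2-SVP in the gas phase lies 15.4 kcal/mol under the calculated value.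

Next, the two bonds that break, one at a time. The optimised reactant has an N4-C3 distance of 1.39 Å at the reactant end of the path. The same bond then shows an N4-C3 distance of 2.20 Å at the transition state. The forecast of 1.70 Å for N4-C3 is 0.50 Å shorter than the calculated value. On the other side of C3, the reactant has a C3-C6 distance of 1.57 Å at the reactant end of the path. This bond then stands at a C3-C6 distance of 2.43 Å at the transition state. For the carbon-carbon side, the forecast of 2.10 Å for C3-C6 is 0.33 Å shorter than the calculated value.

How far has everything come? Bond orders are Wiberg bond orders in the IAO basis and charges are IAO charges, at B3LYP-D3(BJ)/def2-SVP. The two bonds on C3 carry a bond order of 0.25 for N4-C3 at the transition state and a bond order of 0.16 for C3-C6. The leaving fragment has a bond order of 2.36 for C3-O2. The chain carries a bond order of 1.74 for N4-C7 and a bond order of 1.10 for C10-C7. Its ketene end carries a bond order of 1.50 for C6-C10 and a bond order of 2.04 for C6-O1.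

Charges come in pairs. The leaving carbon has 0.38 e on C3 at the reactant end of the path and then 0.16 e on C3 at the transition state. The nitrogen has -0.16 e on N4 at the reactant end of the path and then -0.25 e on N4 at the transition state. The ketene carbon has 0.29 e on C6 at the reactant end of the path and then 0.44 e on C6 at the transition state.

Back to the two bonds on C3. N4-C3 stands at 80% of its change in bond order. C3-C6 stands at 82% of its change in bond order. The two breaking bonds have made 81% of their change in bond order on average. As for where the saddle point lies on the path, the blind forecast that the transition state would be central does not hold: this is a late transition state.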